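I start with what is drawn. The reactant is `C[N:1](C)[CH:5]1C[CH:6]=[N:9][O:2]1`, a five-membered ring. C5 carries the dimethylamino nitrogen N1 and is also bonded to the ring oxygen O2. One methylene carbon separates C5 from C6. C6 is doubly bonded to N9, and N9 is bonded to O2. The product is `C[N:1](C)[C@H:6]1C[CH-:5][O+:2]=[N:9]1`. There N1 sits on C6. C5 is drawn with a negative charge, O2 with a positive one, and the double bond is drawn between O2 and N9.

I list the bonds. N1-C6 forms. C5-N1 breaks. The amino group moves from one ring carbon to the other across the methylene carbon. N1, C5, that methylene carbon and C6 make a ring of four atoms at the transition state.

What would one expect from the structures alone? The forecaster reasoned that the lone pair of N1 would reach over and add to the imine carbon C6. It reasoned that this addition would drive everything, so the new bond should be largely made while the old bond to C5 was still intact. The forecaster mistakenly thought that nothing on C5 would steady a carbanion (in fact the positive O2 does, and N9 shares the negative charge), and so reasoned that the product should lie high and the transition state should look like it. It also expected a separate second phase beyond the saddle point, in which the old bond would let go and the charges would settle. The forecaster argued that the four-atom bridge, the lost imine and the supposedly bare carbanion should make the step costly for a unimolecular one.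

Now I walk the path. I fix my conventions: what follows is electronic energy at B3LYP-D3(BJ)/def2-SVP in the gas phase wherever nothing else is named, with each barrier counted from the minimum at the reactant end of the path. Also, bond orders are Wiberg bond orders in the IAO basis.

I look at the amino nitrogen and its two carbons near the reactant end. The calculation gives that at 2% of the stretch of the path in which the bonds change the electronic energy at B3LYP-D3(BJ)/def2-SVP in the gas phase is 27.7 kcal/mol above the minimum at the reactant end of the path, with N1-C6 at 2.34 Å (bond order 0.07), C5-N1 at 1.49 Å (0.95).

Next I ask where each bond reaches its midpoint. The calculation gives that N1-C6 is half changed at 46% of the stretch of the path in which the bonds change, and C5-N1 is half changed at 56% of that stretch. On the sequence: the blind forecast that N1-C6 would change before C5-N1 along the path has the numbers leaning for it: they put N1-C6 ahead, though not by enough on every measure for a firm call.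

Where is the top? By the calculation, the transition state comes at 61% of the stretch of the path in which the bonds change. On its position: the blind forecast that the transition state would be late holds: judged by how far the bond changes have come, the transition state is late.

How high is it? The calculation gives a barrier of 68.6 kcal/mol in electronic energy above the minimum at the reactant end of the path at B3LYP-D3(BJ)/def2-SVP in the gas phase. A second functional on the same geometry gives a barrier of 70.9 kcal/mol in electronic energy above the minimum at the reactant end of the path at ωB97M-V/def2-TZVP//B3LYP-D3(BJ)/def2-SVP in the gas phase. On the height: the blind forecast of 52.0 kcal/mol for the barrier in electronic energy above the minimum at the reactant end of the path at B3LYP-D3(BJ)/def2-SVP in the gas phase came out 16.6 kcal/mol too low.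

I go on to the product end and look at the same two bonds again. The calculation gives that at 100% of the stretch of the path in which the bonds change the electronic energy at B3LYP-D3(BJ)/def2-SVP in the gas phase is 58.3 kcal/mol above the minimum at the reactant end of the path, with N1-C6 at 1.49 Å (bond order 0.93), C5-N1 at 2.52 Å (0.08).

One question is left, the shape of the path as a whole. On that: the blind forecast that the path would run in two stages does not hold: the path has a single stage.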